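A: Take `CC(C)(C1CCC1)[S@H+:8][SiH2-:5]>>CC(C)(C1CCC1)[S:8][SiH3:5]`. The bond to make is Si5-H8, the bond to break is S8-H8, and H8 is the atom that changes partner.

B: How do the reacting atoms stand in the drawing?

A: S8 carries H8 and a formal plus charge. Si5 carries two further hydrogens and a formal minus charge, and a single bond joins it to S8. In the product both formal charges are gone and Si5 carries three hydrogens.

B: What else is bonded to S8?

A: One carbon, which bears two methyl groups and a third group. That third group is the one place where the members differ, and the labels H8, Si5 and S8 stay the same throughout. The first atom of the varied group lies two bonds from S8 and three bonds from Si5.

B: Which groups are they?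

A: `CC(C)([SH+][SiH2-])C1CCC1` carries the cyclobutyl group, `CC(C)CC(C)(C)[SH+][SiH2-]` the isobutyl group and `CC(C)C(C)(C)[SH+][SiH2-]` the isopropyl group. Then `CC(C)([SH+][SiH2-])c1ccc(Br)cc1` carries the 4-bromophenyl group and `CC(C)([SH+][SiH2-])C1CCCC1` the cyclopentyl group.

B: How do you sort them from the drawings alone?

A: By shape, there are three sets. The cyclobutyl group is a saturated four-membered ring and the cyclopentyl group a saturated five-membered ring. The isopropyl and isobutyl groups are open chains. The 4-bromophenyl group is a benzene ring with a bromine opposite its point of attachment.

B: And by the atom that makes the attachment?

A: The isopropyl, cyclobutyl and cyclopentyl groups attach through a carbon with one hydrogen. The isobutyl group attaches through a methylene, with its branch point on the next carbon. The 4-bromophenyl group attaches through a ring carbon with no hydrogen.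

B: Then the open question is how high the climb is for each member, and whether either way of sorting shows in it.

A: First the convention for the energies: unless something else is named, barriers are counted from the reactant at its lowest located minimum and given in electronic energy, in the gas phase, at ωB97M-V/def2-TZVP//B3LYP-D3(BJ)/def2-SVP. In rising order of the barrier in electronic energy above the reactant at its lowest located minimum at ωB97M-V/def2-TZVP//B3LYP-D3(BJ)/def2-SVP in the gas phase: the 4-bromophenyl member, 20.6 kcal/mol; the isopropyl member, 21.7 kcal/mol, and the cyclobutyl member, 21.9 kcal/mol, and the cyclopentyl member, 22.0 kcal/mol, and the isobutyl member, 22.1 kcal/mol, about the same.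

B: How wide is that spread?

A: The series has a range of 1.5 kcal/mol between the lowest and the highest value of the barrier in electronic energy above the reactant at its lowest located minimum at ωB97M-V/def2-TZVP//B3LYP-D3(BJ)/def2-SVP in the gas phase in the series.

B: And with the method used for the structures themselves?

A: There the series has a range of 1.1 kcal/mol between the lowest and the highest value of the barrier in electronic energy above the reactant at its lowest located minimum at B3LYP-D3(BJ)/def2-SVP in the gas phase in the series. Among the single members, the calculation puts down a barrier for the 4-bromophenyl member of 17.7 kcal/mol in electronic energy above the reactant at its lowest located minimum at B3LYP-D3(BJ)/def2-SVP in the gas phase. Next to it stands a barrier for the cyclopentyl member of 18.8 kcal/mol in electronic energy above the reactant at its lowest located minimum at B3LYP-D3(BJ)/def2-SVP in the gas phase.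

B: Now one other quantity at a time. Does the reaction energy change from member to member along with the barrier?

A: In rising order of the reaction energy in electronic energy between the reactant and the product, each at its lowest located minimum at ωB97M-V/def2-TZVP//B3LYP-D3(BJ)/def2-SVP in the gas phase: the 4-bromophenyl member, -45.1 kcal/mol; the isopropyl member, -43.2 kcal/mol, and the cyclopentyl member, -43.0 kcal/mol, and the cyclobutyl member, -42.7 kcal/mol, and the isobutyl member, -42.6 kcal/mol, about the same.

B: Next, the saddle point itself. What do you call a bond order and a charge here?

A: For both, the charges are IAO charges and the bond orders are of Wiberg's kind, in the IAO basis, at B3LYP-D3(BJ)/def2-SVP.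

B: How far have the two reacting bonds come?

A: The two forming and breaking bonds have made 60% of their change in bond order on average at the transition state of the cyclopentyl member.

B: And with the benzene ring on the carbon?

A: The two forming and breaking bonds have made 59% of their change in bond order on average at the transition state of the 4-bromophenyl member.

B: How do Si5-H8 and S8-H8 compare inside a single member?

A: At the transition state of the cyclobutyl member, Si5-H8 and S8-H8 are about equally far along. Likewise, Si5-H8 and S8-H8 are about equally far along at the transition state of the 4-bromophenyl member.

B: Where on the path does the saddle point stand?

A: The transition state is central in all five members.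

B: How evenly do the bonds change?

A: The isopropyl group gives a synchronicity of 0.99 at the transition state of the isopropyl member. The benzene ring gives a synchronicity of 0.99 at the transition state of the 4-bromophenyl member.

B: One last quantity, then. What charge do the three reacting atoms carry, member against member? Begin with the benzene ring.

A: The calculation places Si5 with a charge of 0.18 e at the transition state of the 4-bromophenyl member, S8 with a charge of -0.07 e and H8 with a charge of 0.05 e.

B: And an open chain?

A: For the open chain with the methylene, the optimised structure has Si5 with a charge of 0.16 e at the transition state of the isobutyl member, S8 with a charge of -0.07 e and H8 with a charge of 0.06 e.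

B: And the saturated ring with four atoms?

A: That structure carries Si5 with a charge of 0.17 e at the transition state of the cyclobutyl member, S8 with a charge of -0.08 e and H8 with a charge of 0.06 e.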